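At the reactant end of the path stand two molecules, each with its bonds as drawn on the left of this reaction: `c1ccc([N+:9](=[CH2:6])[O-:4])cc1.C1CC1[CH:8]=[CH2:2]>>c1ccc([N:9]2[CH2:6][CH2:2][C@@H:8](C3CC3)[O:4]2)cc1`. As drawn, from left to right, this step is a 1,3-dipolar cycloaddition of a nitrone to an alkene.

In the molecule with the phenyl ring, N9 carries that ring, a double bond to the methylene carbon C6 and a single bond to O4. N9 bears a formal positive charge and O4 a formal negative one. In the other molecule a double bond joins the methylene end C2 to C8, and C8 carries the cyclopropyl group, a ring of three carbons.

Setting the two sides of the reaction against each other shows what must change. Two bonds form, C6-C2 and O4-C8. C6-N9 drops to a single bond, and C2-C8 drops to a single bond. N9-O4 is drawn single on both sides. On the right stands one molecule with a ring of five atoms: N9, C6, C2, C8 and O4. The phenyl ring sits on N9, the cyclopropyl group sits on C8, and no atom carries a formal charge.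

Two conventions hold for all that comes next. Unless something else is named, barriers are counted from the complex of the two partners and given in electronic energy, in the gas phase, at B3LYP-D3(BJ)/def2-SVP. Charges are IAO charges and bond orders are Wiberg bond orders in the IAO basis.

The atoms to watch are C6 and C2, which share one new bond, and O4 and C8, which share the other. Once 4% of the stretch of the path in which the bonds change lies behind, the electronic energy at B3LYP-D3(BJ)/def2-SVP in the gas phase has come to 4.5 kcal/mol above the complex of the two partners; C6-C2 measures 2.74 Å (bond order 0.06), O4-C8 measures 2.66 Å (0.05).

Where does the transition state lie? The transition state is reached at 44% of the stretch of the path in which the bonds change.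

C6, C2, O4 and C8 are the atoms to read there as well. Once 44% of the stretch of the path in which the bonds change lies behind, the electronic energy at B3LYP-D3(BJ)/def2-SVP in the gas phase has come to 11.0 kcal/mol above the complex of the two partners; C6-C2 measures 2.17 Å (bond order 0.39), O4-C8 measures 2.29 Å (0.26). The reacting atoms at this transition state form a ring of five atoms, in the endo shape, with cyclopropyl as the reference group.

How high is the barrier to this transition state? The calculation finds a barrier of 11.0 kcal/mol at B3LYP-D3(BJ)/def2-SVP in the gas phase, in electronic energy, above the complex of the two partners. Beside it stands a barrier of 15.6 kcal/mol at ωB97M-V/def2-TZVP//B3LYP-D3(BJ)/def2-SVP in the gas phase, in electronic energy, above the complex of the two partners.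

How far have the bond changes come at the transition state? Judged by how far the bond changes have come at the transition state, 34% on average (under 40% early, over 60% late), the transition state is early; the per cent of the stretch says where it lies on the way, which is another measure. Along the path the bonds change in one stage.

At 44% of the stretch of the path in which the bonds change, the path is not yet at its end: the energy there lies 41.0 kcal/mol above the minimum at the product end of the path. The calculation gives a reaction energy of -30.0 kcal/mol at B3LYP-D3(BJ)/def2-SVP in the gas phase, in electronic energy, between the minima at the two ends of the path.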